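`c1cc([C:2](c2ccoc2)=[CH:5][CH2:1][N:8]=[N+:6]=[N-:3])co1>>c1cc([C:2](c2ccoc2)([N:3]=[N+:6]=[N-:8])[CH:5]=[CH2:1])co1`

`N#C[C:2](C#N)=[CH:5][CH2:1][N:8]=[N+:6]=[N-:3]>>N#C[C:2](C#N)([CH:5]=[CH2:1])[N:3]=[N+:6]=[N-:8]`

The two reactions drawn here belong to one class: read from left to right, each is a [3,3]-sigmatropic shift of an allylic azide (Winstein rearrangement).

A single change separates the two structures: the pair of groups on C2. In the 3-furyl member, C2 carries two 3-furyl rings, each a five-membered ring with one oxygen atom, bonded to C2 through a ring carbon that has no bond to the oxygen. In the cyano member, C2 carries two cyano groups, each bonded to C2 through its carbon. The rest of the reactant is common to both members: C2 is double-bonded to C5, a carbon with one hydrogen; C5 is bonded to the methylene carbon C1; and C1 holds the azide chain N8, N6, N3, with N8 on carbon and N3 at the free end. In the shift, one bond forms, N3-C2, and one breaks, N8-C1. C1-C5 rises to a double bond and C5-C2 drops to a single bond. The azide chain thus moves its point of attachment from C1 to C2, with N3 now on carbon and N8 at the free end. The changed groups sit directly on C2, an atom that gains a bond. No bond inside the rings or the cyano groups forms or breaks. Each product has C2 as a carbon without hydrogen, bearing the azide chain, a vinyl group made of C5 and C1, and its original pair of groups.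

A barrier means, for both members, the height above the reactant at its lowest located minimum; no structure is optimised anew for the other kind of energy: geometries and harmonic frequencies are those of B3LYP-D3(BJ)/def2-SVP; a gap is called only where it is larger than 1.0 kcal/mol; all barriers here come from one level, B3LYP-D3(BJ)/def2-SVP, in the gas phase; 298.15 K and 1 atm, ideal gas, are the conditions of the free energies.

The 3-furyl member comes to a barrier of 27.1 kcal/mol in electronic energy, the cyano member to one of 32.3 kcal/mol; the 3-furyl member's is the lower by 5.2 kcal/mol.

In free energy one finds a barrier of 26.0 kcal/mol for the 3-furyl member and of 32.3 kcal/mol for the cyano member, a gap of 6.3 kcal/mol with the 3-furyl member as the lower.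

Going from electronic energy to free energy, the barrier of the 3-furyl member moves by -1.1 kcal/mol, that of the cyano member by 0.0 kcal/mol: the gap (the cyano member's barrier less the 3-furyl member's) goes from +5.2 kcal/mol to +6.3 kcal/mol and so moves by 1.1 kcal/mol.

Taking the counted pairs of the class together, 107 pairs of 83 reactions, a single barrier moves by a median of 0.1 kcal/mol, the gap of a pair by a median of 0.3 kcal/mol, signs left aside; eight of ten gaps stay within 0.6 kcal/mol; the order that is called in electronic energy, in 93 pairs, stands in free energy in 88, is turned round in none and is too close to call in 5; this pair is among those counted.

Where a further pair of the class comes in, the gap in free energy is usually found within 0.6 kcal/mol of the gap in electronic energy; a single barrier moves no further here than a gap: 0.1 kcal/mol in the median against 0.3 kcal/mol; how true the harmonic treatment is lies outside these numbers.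

The gap of this pair moves by 1.1 kcal/mol, which lies beyond the 0.6 kcal/mol that covers eight cases of ten; the 3-furyl member has the lower barrier in electronic energy and in free energy alike: the order holds.

How often such an estimate holds was counted on some computed cases of the class; for further cases it may hold less often.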